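`CO[c:2]1o[cH:5][cH:9][cH:1]1.O=C[C:3](Cl)=[CH2:8]`

Notes to self on the furan series, so I can rebuild it later from the drawings alone. Four furans, each with one group on C2, meet the same alkene partner, `[CH2:8]=[C:3](Cl)C=O`. The furans are `CO[c:2]1[cH:1][cH:9][cH:5]o1` (methoxy), `Cl[c:2]1[cH:1][cH:9][cH:5]o1` (chloro), `Br[c:2]1[cH:1][cH:9][cH:5]o1` (bromo) and `CC[c:2]1[cH:1][cH:9][cH:5]o1` (ethyl). C2 is a reacting atom, so the varied group sits directly on a carbon that takes a new bond, and that same carbon is joined to the ring oxygen. On the other side of the ring oxygen sits C5, which carries a hydrogen in every member. On the alkene, C3 carries the chlorine and the formyl group, and C8 is the bare methylene end.

Written out with labels for the methoxy member, the reaction is `CO[c:2]1o[cH:5][cH:9][cH:1]1.O=C[C:3](Cl)=[CH2:8]>>CO[C@:2]12O[C@H:5]([CH:9]=[CH:1]1)[C@@:3](Cl)(C=O)[CH2:8]2`. The other three members use the same labels for the reacting atoms. Two bonds form in every member, C2-C8 and C5-C3. At the transition state the reacting atoms form a ring of six atoms: C2, C8, C3, C5, C9 and C1. Within the furan, C1-C9 rises to a double bond, while C2-C1 and C9-C5 drop to single bonds. On the alkene, C8-C3 drops to a single bond. The drawn product has a six-membered carbon ring with the old ring oxygen bridging C2 and C5, and C2 now holds the varied group, that oxygen, C1 and C8.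

Sorting the members by the atom attached to C2: the methoxy group attaches through oxygen, the ethyl group through carbon, and the chloro and bromo members have a single halogen atom there. The methoxy group and the halogens put an atom with lone pairs on C2, and the ethyl group does not.

From the structures alone, the forecaster reasoned that the alkene partner would be strongly electron-poor. It reasoned that the barrier would depend on how well the furan could donate electron density into that alkene. Whatever fed density into the ring should lower the barrier, and whatever pulled density out should raise it. The forecaster judged that the methoxy group would be the strongest donor through its oxygen lone pair. It expected the new bridgehead at C2 to gain from that oxygen as well, and it expected the lowest barrier for the methoxy member. The ethyl group should be a mild donor with no withdrawing character, which would put the ethyl member next. The two halogens were expected to withdraw by induction, and their lone-pair return donation should offset that only in part. The forecaster reasoned that bromine would deactivate the ring less than chlorine, and it expected the bromo member just below the chloro member.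

Now the barriers. The level is ωB97M-V/def2-TZVP//B3LYP-D3(BJ)/def2-SVP in the gas phase and the energies are given in electronic energy, unless something else is named; a barrier is counted from the separated molecules. The blind forecast that the barriers would rise in the order the methoxy member, the ethyl member, the bromo member and the chloro member holds as far as the calculation tells them apart: in rising order of the barrier in electronic energy above the separated molecules at ωB97M-V/def2-TZVP//B3LYP-D3(BJ)/def2-SVP in the gas phase: the methoxy member, 15.8 kcal/mol, and the ethyl member, 16.2 kcal/mol, about the same; the bromo member, 17.6 kcal/mol, and the chloro member, 17.6 kcal/mol, about the same. Over the four members the calculation leaves a range of 1.8 kcal/mol between the lowest and the highest value of the barrier in electronic energy above the separated molecules at ωB97M-V/def2-TZVP//B3LYP-D3(BJ)/def2-SVP in the gas phase in the series.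

On to the reaction energies, one member at a time. Start with a reaction energy for the methoxy member of -17.6 kcal/mol in electronic energy between the separate, relaxed molecules of the two sides at ωB97M-V/def2-TZVP//B3LYP-D3(BJ)/def2-SVP in the gas phase. Beside it stands a reaction energy for the chloro member of -16.6 kcal/mol in electronic energy between the separate, relaxed molecules of the two sides at ωB97M-V/def2-TZVP//B3LYP-D3(BJ)/def2-SVP in the gas phase. The bromo furan comes with a reaction energy for the bromo member of -16.5 kcal/mol in electronic energy between the separate, relaxed molecules of the two sides at ωB97M-V/def2-TZVP//B3LYP-D3(BJ)/def2-SVP in the gas phase. The ethyl furan comes with a reaction energy for the ethyl member of -15.0 kcal/mol in electronic energy between the separate, relaxed molecules of the two sides at ωB97M-V/def2-TZVP//B3LYP-D3(BJ)/def2-SVP in the gas phase. Does the reaction energy go along with the barrier here?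

Among the four members, in two of the three pairs that differ in both, the lower barrier in electronic energy above the separated molecules at ωB97M-V/def2-TZVP//B3LYP-D3(BJ)/def2-SVP in the gas phase goes with the higher reaction energy between the separate, relaxed molecules of the two sides, in the other one with the lower: the two do not go one way together; in one further pair the barrier differs though the reaction energy does not.

Next come the bonds and the charges at the transition state. By bond order is meant the Wiberg bond order in the IAO basis, by charge the IAO charge, at B3LYP-D3(BJ)/def2-SVP. One statement covers the whole set: the transition state is central in all four members.

How long is C2-C8 in each member? The calculation has C2-C8 at 1.92 Å at the transition state of the methoxy member and C2-C8 at 1.86 Å at the transition state of the ethyl member. For the two halogens it has C2-C8 at 1.88 Å at the transition state of the bromo member and C2-C8 at 1.89 Å at the transition state of the chloro member. How far apart are C5 and C3 at that point? In rising order of the length of C5-C3 at the transition state: the methoxy member, 2.41 Å; the chloro member, 2.54 Å, and the bromo member, 2.56 Å, and the ethyl member, 2.56 Å, about the same. Which of the two new bonds has come further in each member? At the transition state of the methoxy member, C2-C8 is further along than C5-C3, and C2-C8 is further along than C5-C3 at the transition state of the ethyl member. C2-C8 is further along than C5-C3 at the transition state of the bromo member, and at the transition state of the chloro member, C2-C8 is further along than C5-C3.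

Charges now, on the two atoms of the new bond to the methylene end. Take C8 to begin with, the carbon of the alkene partner that bears two hydrogens. In rising order of the charge on C8 at the transition state: the methoxy member, -0.28 e; the bromo member, -0.25 e, and the chloro member, -0.25 e, and the ethyl member, -0.25 e, about the same. Then take C2, the carbon that bears the varied group in every member. In rising order of the charge on C2 at the transition state: the bromo member, 0.13 e; the chloro member, 0.18 e; the ethyl member, 0.21 e; the methoxy member, 0.39 e. Does the charge on C2 at the transition state go along with the barrier?

Among the four members, in every pair that differs in both, the lower barrier in electronic energy above the separated molecules at ωB97M-V/def2-TZVP//B3LYP-D3(BJ)/def2-SVP in the gas phase goes with the more positive charge on C2 at the transition state.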